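Read as drawn, the case brings together a linear three-atom unit and a terminal alkene, and partner A is `[O-:7][N+:1]#[C:8]C1CC1`, which bears N1, O7 and C8, and partner B is `[CH2:9]=[CH:3]SC`, which bears C3 and C9. In partner A a cyclopropyl ring sits on C8, N1 carries the formal positive charge and O7 the formal negative one. In partner B the methylthio group sits on C3, while C9 is an unsubstituted methylene end. To reach the product `CS[C@@H:3]1[CH2:9][C:8](C2CC2)=[N:1][O:7]1`, C8-C9 forms and O7-C3 forms, so a five-membered heterocycle closes. The cyclopropyl group stays on C8 and the methylthio group on C3, next to the ring oxygen.

From these structures the forecaster reasoned that the sulfur lone pair would feed electron density toward the methylene end of the alkene. It reasoned that this end should therefore attack the carbon of the three-atom unit, and that this pairing should be the stronger frontier-orbital interaction. The carbon-carbon contact was accordingly expected to be the tighter one at the saddle point, with the carbon-oxygen contact expected to stay more open and to be the less developed in bond order. For the height of the barrier, the forecaster thought of a typical value for additions of this kind to simple alkenes, and it reasoned that the sulfur substituent should trim that value somewhat.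

In the optimised saddle point the reacting atoms form a ring of five atoms, with C8-C9 at 2.16 Å and O7-C3 at 2.51 Å at the transition state. On the carbon-carbon distance, the forecast of 2.20 Å for C8-C9 came out 0.04 Å too long, which counts as a hit. The forecast of 2.42 Å for O7-C3 came out 0.09 Å too short, which counts as a hit.

How far has each contact come? For what follows, charges are IAO charges and bond orders are Wiberg bond orders in the IAO basis, at B3LYP-D3(BJ)/def2-SVP. On that scale C8-C9 has made 31% of its change in bond order at the transition state, and O7-C3 has made 18% of its change in bond order. As for the sequence, along the path C8-C9 changes before O7-C3, and the path has a single stage. Regarding the relative advance of the two contacts, the blind forecast that C8-C9 would be further along than O7-C3 at the transition state has the numbers leaning in its favour: they put C8-C9 ahead, though not by enough on every measure for a firm call. By the calculation's own classification, this is an early transition state.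

What does it cost to bring the two molecules into this arrangement? A convention is needed at this point: what follows is electronic energy at PBE0-D3(BJ)/def2-TZVP on geometries from B3LYP-D3(BJ)/def2-SVP in the gas phase wherever nothing else is named, with each barrier counted from the separated molecules. The computed climb is a barrier of 7.9 kcal/mol in electronic energy above the separated molecules at PBE0-D3(BJ)/def2-TZVP//B3LYP-D3(BJ)/def2-SVP in the gas phase. Against this number, the blind forecast of 11.0 kcal/mol for the barrier in electronic energy above the separated molecules at PBE0-D3(BJ)/def2-TZVP//B3LYP-D3(BJ)/def2-SVP in the gas phase came out 3.1 kcal/mol too high. The choice of functional matters for the value: with the saddle point and the minima on both sides kept as optimised at B3LYP-D3(BJ)/def2-SVP, the barrier in electronic energy above the separated molecules in the gas phase comes to 5.6 kcal/mol at B3LYP-D3(BJ)/def2-SVP, 13.0 kcal/mol at M06-2X/def2-TZVP, 10.6 kcal/mol at ωB97M-V/def2-TZVP, 10.7 kcal/mol at ωB97X-D/6-311+G(d,p) and 7.9 kcal/mol at PBE0-D3(BJ)/def2-TZVP. Split into its parts, the 17.2 kcal/mol of electronic energy to distort partner A, the 3.3 kcal/mol of electronic energy to distort partner B and the electronic interaction energy of -14.9 kcal/mol between them add up to the barrier of 5.6 kcal/mol in electronic energy above the separated molecules at B3LYP-D3(BJ)/def2-SVP in the gas phase. The step ends with a -48.3 kcal/mol reaction energy in electronic energy between the separate, relaxed molecules of the two sides at PBE0-D3(BJ)/def2-TZVP//B3LYP-D3(BJ)/def2-SVP in the gas phase.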